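Which groups sit on the reacting atoms? The reaction as drawn is `COC(OC)/[CH:2]=[CH:8]/[CH2:6][S:5][C:4]#[N:7]>>COC(OC)[C@H:2]([CH:8]=[CH2:6])[N:7]=[C:4]=[S:5]`. C2 is an alkene carbon that carries a saturated carbon bearing two methoxy groups, an acetal carbon. C8, its alkene partner, carries one hydrogen and the methylene carbon C6. C6 is joined to the sulfur S5, and S5 holds the cyano group, with C4 triple-bonded to N7.

What has to change?

As drawn, from left to right, this step is a [3,3]-sigmatropic rearrangement of an allylic cyanate or thiocyanate to an isocyanate or isothiocyanate.

The new N7-C2 bond forms and S5-C6 breaks. C2-C8 drops to a single bond, C6-C8 rises to a double bond, and C4-S5 rises to a double bond. N7-C4 is drawn triple on the left and double on the right. The six atoms S5, C4, N7, C2, C8 and C6 form the ring of the transition state.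

How high should the barrier be, and which end of the path should lie lower? The forecaster reasoned that the long sulfur-carbon bond should stretch easily and that the linear fragment on sulfur should suit the new bond at nitrogen. The forecaster judged that the saturated acetal carbon should have little electronic influence on the alkene, and that it might raise the barrier slightly at the carbon under attack. The forecaster expected the isothiocyanate group to be more stable than the thiocyanate group. It reasoned that the terminal vinyl group should cost alkene stability against the internal alkene of the reactant. It concluded that the first effect should outweigh the second.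

Where does the saddle point stand? Unless the sentence names something else, read every energy as electronic energy at ωB97M-V/def2-TZVP on geometries from B3LYP-D3(BJ)/def2-SVP in the gas phase and every barrier as measured from the reactant at its lowest located minimum. The calculation finds a 26.7 kcal/mol barrier above the reactant at its lowest located minimum, in electronic energy at ωB97M-V/def2-TZVP//B3LYP-D3(BJ)/def2-SVP in the gas phase. The blind forecast of 27.0 kcal/mol for the barrier in electronic energy above the reactant at its lowest located minimum at ωB97M-V/def2-TZVP//B3LYP-D3(BJ)/def2-SVP in the gas phase lies 0.3 kcal/mol over the calculated value and counts as a hit.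

What becomes of that number as the kind of energy changes? With zero-point energy the step has a 26.3 kcal/mol barrier above the reactant at its lowest located minimum, in electronic energy with zero-point energy at ωB97M-V/def2-TZVP//B3LYP-D3(BJ)/def2-SVP in the gas phase. The enthalpy of activation is the difference in enthalpy between the saddle point and the reactant, the heat taken up in reaching the saddle point at constant pressure. For this step the calculation shows a 25.8 kcal/mol barrier above the reactant at its lowest located minimum, in enthalpy at ωB97M-V/def2-TZVP//B3LYP-D3(BJ)/def2-SVP in the gas phase. Free energy brings a 27.6 kcal/mol barrier above the reactant at its lowest located minimum, in free energy (harmonic, 1 atm) at ωB97M-V/def2-TZVP//B3LYP-D3(BJ)/def2-SVP in the gas phase. With low modes treated apart, the step has a 27.1 kcal/mol barrier above the reactant at its lowest located minimum, in free energy (low modes after Grimme, 1 atm) at ωB97M-V/def2-TZVP//B3LYP-D3(BJ)/def2-SVP in the gas phase. The other standard state gives a 27.6 kcal/mol barrier above the reactant at its lowest located minimum, in free energy (harmonic, 1 M) at ωB97M-V/def2-TZVP//B3LYP-D3(BJ)/def2-SVP in the gas phase, and with low modes treated apart it gives a 27.1 kcal/mol barrier above the reactant at its lowest located minimum, in free energy (low modes after Grimme, 1 M) at ωB97M-V/def2-TZVP//B3LYP-D3(BJ)/def2-SVP in the gas phase.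

What does the method do when the structures stay as they are? Keeping the structures of the saddle point and of the minima on both sides as B3LYP-D3(BJ)/def2-SVP gave them, the barrier in electronic energy above the reactant at its lowest located minimum in the gas phase is 17.8 kcal/mol at B3LYP-D3(BJ)/def2-SVP, 19.2 kcal/mol at B3LYP-D3(BJ)/def2-TZVP, 25.0 kcal/mol at M06-2X/6-311+G(d,p), 24.6 kcal/mol at M06-2X/6-31G(d) and 26.7 kcal/mol at ωB97M-V/def2-TZVP. Measured against the level of the geometry, from B3LYP-D3(BJ)/def2-SVP to B3LYP-D3(BJ)/def2-TZVP//B3LYP-D3(BJ)/def2-SVP the barrier, counted from the reactant at its lowest located minimum, rises by 1.4 kcal/mol; both barriers are in electronic energy in the gas phase. Next, from B3LYP-D3(BJ)/def2-SVP to M06-2X/6-31G(d)//B3LYP-D3(BJ)/def2-SVP the barrier, counted from the reactant at its lowest located minimum, rises by 6.8 kcal/mol; both barriers are in electronic energy in the gas phase. Finally, from B3LYP-D3(BJ)/def2-SVP to M06-2X/6-311+G(d,p)//B3LYP-D3(BJ)/def2-SVP the barrier, counted from the reactant at its lowest located minimum, rises by 7.2 kcal/mol; both barriers are in electronic energy in the gas phase.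

Where does the step lead?

The step has a reaction energy that comes to -1.9 kcal/mol between the minima at the two ends of the path, in electronic energy at ωB97M-V/def2-TZVP//B3LYP-D3(BJ)/def2-SVP in the gas phase.

The calculation also shows a reaction energy that comes to -9.9 kcal/mol between the minima at the two ends of the path, in electronic energy at B3LYP-D3(BJ)/def2-SVP in the gas phase.

The step reaches a reaction energy that comes to -3.8 kcal/mol between the reactant and the product, each at its lowest located minimum, in electronic energy at ωB97M-V/def2-TZVP//B3LYP-D3(BJ)/def2-SVP in the gas phase.

The blind forecast of -5.0 kcal/mol for the reaction energy in electronic energy between the reactant and the product, each at its lowest located minimum at ωB97M-V/def2-TZVP//B3LYP-D3(BJ)/def2-SVP in the gas phase lies 1.2 kcal/mol under the calculated value and counts as a hit.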